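Let me read the drawing. One partner is `COC(=O)[C:7](S(C)(=O)=O)=[N+:8]=[N-:1]`. C7 carries two groups, the ester group and the methylsulfonyl group, and it is doubly bonded to N8. N8 is doubly bonded to N1, and N1 is the bare end of the chain. The other partner is `FC[C:3]#[CH:4]`. C3 and C4 share a triple bond. C3 bears the fluoromethyl group, and C4 bears only hydrogen. The two ends of the alkyne differ. That gives me a fork.

Two bonds must form, one at C7 and one at N1. Either alkyne carbon can go to either end. I write down both branches. One branch joins C7 to C4 and N1 to C3. It goes by the name substituted carbon at nitrogen: `COC(=O)[C:7](S(C)(=O)=O)=[N+:8]=[N-:1].FC[C:3]#[CH:4]>>COC(=O)[C@@:7]1(S(C)(=O)=O)[N:8]=[N:1][C:3](CF)=[CH:4]1`. The fluoromethyl group then sits on the ring carbon bonded to N1. The other branch joins C7 to C3 and N1 to C4. It goes by the name substituted carbon at carbon: `COC(=O)[C:7](S(C)(=O)=O)=[N+:8]=[N-:1].FC[C:3]#[CH:4]>>COC(=O)[C@@:7]1(S(C)(=O)=O)[N:8]=[N:1][CH:4]=[C:3]1CF`. There C3, with its fluoromethyl group, is bonded directly to C7, the atom that keeps the ester and methylsulfonyl groups. Each product holds a ring of five atoms: C7, N8, N1, C3 and C4. In each drawn product, C7-N8 drops to a single bond, and C3 and C4 share a double bond.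

Which branch looks the likelier from the structures alone? I take up what a forecaster made of them. The forecaster reasoned that the two groups on C7 would make the dipole strongly electrophilic. It reasoned that the filled pi orbital of the alkyne would meet the empty orbital of the diazo unit. The forecaster expected the largest lobe of that empty orbital to sit on C7, but was probably mistaken: in such a diazo compound that orbital lies mainly on the nitrogens, and N1 is the usual electrophilic end. It thought that C4 would be the larger-lobed end of the filled orbital. The forecaster argued that this match would join C7 to C4 and leave N1 for C3. It argued that bringing C3 up to C7 would push the fluoromethyl group in among the two groups there. It judged that the same group beside N1 would cost little. The forecaster expected that the substituted carbon at nitrogen path would have the lower barrier.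

The setting, unless another is named: electronic energy, ωB97M-V/def2-TZVP//B3LYP-D3(BJ)/def2-SVP, the gas phase, with a barrier measured from the separated molecules. The blind forecast that the substituted carbon at nitrogen path would have the lower barrier does not hold: the barrier in electronic energy above the separated molecules at ωB97M-V/def2-TZVP//B3LYP-D3(BJ)/def2-SVP in the gas phase on the substituted carbon at nitrogen path, 19.0 kcal/mol, and that on the substituted carbon at carbon path, 19.1 kcal/mol, are about the same.

Now I walk each path to its transition state. On each path the reacting atoms form a ring of five atoms there, and the carbonyl group on C7 is s-trans. I take the substituted carbon at nitrogen path now. The saddle point shows 2.17 Å for C7-C4 and 2.29 Å for N1-C3 at the transition state of the substituted carbon at nitrogen path. Next I want bond orders. The bond orders are of Wiberg's kind, in the IAO basis, at B3LYP-D3(BJ)/def2-SVP. How far has each new bond come? C7-C4 has covered 32% of the way to its product bond order at the transition state of the substituted carbon at nitrogen path, and N1-C3 has covered 24% of the way to its product bond order.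

I turn to the substituted carbon at carbon path and ask the same things. Its saddle point has 2.29 Å for C7-C3 and 2.13 Å for N1-C4 at the transition state of the substituted carbon at carbon path. C7-C3 has covered 29% of the way to its product bond order, and N1-C4 has covered 30% of the way to its product bond order. I note the balance between the two new bonds here: at the transition state of the substituted carbon at carbon path, N1-C4 and C7-C3 are about equally far along. As for the place of the saddle point on the way from reactants to products, the transition state is early in both paths.

Now I set the two barriers side by side. The barrier in electronic energy above the separated molecules at ωB97M-V/def2-TZVP//B3LYP-D3(BJ)/def2-SVP in the gas phase of the substituted carbon at carbon path and that of the substituted carbon at nitrogen path lie 0.1 kcal/mol apart, which counts as about the same. I commit to this: the substituted carbon at nitrogen path and the substituted carbon at carbon path lie too close to name a winner.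

The rings are closed at the end of each path, and I look at the whole step. For that step, the reaction energy in electronic energy between the separate, relaxed molecules of the two sides at ωB97M-V/def2-TZVP//B3LYP-D3(BJ)/def2-SVP in the gas phase on the substituted carbon at nitrogen path, -49.6 kcal/mol, and that on the substituted carbon at carbon path, -50.1 kcal/mol, are about the same. A last pair of barriers remains, and the barrier in electronic energy above the separated molecules at B3LYP-D3(BJ)/def2-SVP in the gas phase on the substituted carbon at carbon path, 10.7 kcal/mol, is lower than that on the substituted carbon at nitrogen path, 13.2 kcal/mol.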